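`C[Si](C)(C)C[C@@:5]1(F)[CH:7]=[CH:2][C:1]1=O`

Take a look at this molecule with me. You have a four-membered ring with a carbonyl group in it. What sits on the atoms that react? C1 is the carbonyl carbon, with its oxygen. Next to it stands C5, which carries a fluorine and a trimethylsilylmethyl group, so silicon is joined to C5 through one methylene carbon. On the other side of C1 stands C2, joined to C7 by the double bond of the ring, and C7 links back to C5.

Here is the step as drawn: `C[Si](C)(C)C[C@@:5]1(F)[CH:7]=[CH:2][C:1]1=O>>C[Si](C)(C)C/[C:5](F)=[CH:7]/[CH:2]=[C:1]=O`.

The step drawn here, read from left to right, is an electrocyclic ring opening of a cyclobutenone to a vinylketene.

Now set the two sides next to each other and read off the bonds. C1-C5 breaks. C1-C2 rises to a double bond, C7-C5 rises to a double bond, and C2-C7 drops to a single bond. The oxygen stays on C1, the fluorine and the silylmethyl group stay on C5, and the ring has become an open chain.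

What would you predict from the structures alone? The forecaster reasoned that one reorganisation of electrons over four atoms would carry the whole change. It expected a single transition state and a path in one stage. The forecaster expected the fluorine to rotate inward and the silylmethyl group outward. It reasoned, mistakenly, that a fluorine lone pair could reach the empty orbital developing on C1, and that this would lower the transition state; in fact a lone pair turned inward is repelled by the electrons of the breaking bond, which raises the transition state. It argued that the silicon would help C5 carry partial positive charge as C1-C5 stretched. The forecaster concluded that the groups on C5 would bring the barrier down from that of the unsubstituted ring. It pictured a central transition state with C1-C5 stretched and the ketene partly formed.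

Now let us turn to the calculation. Energies are given in electronic energy at B3LYP-D3(BJ)/def2-SVP in the gas phase, unless something else is named, and a barrier is counted from the minimum at the reactant end of the path. Bond orders are Wiberg bond orders in the IAO basis.

Keep your eye on C1-C5 as you walk the path: at 3% of the stretch of the path in which the bonds change the electronic energy at B3LYP-D3(BJ)/def2-SVP in the gas phase is 9.6 kcal/mol above the minimum at the reactant end of the path, with C1-C5 at 1.68 Å (bond order 0.83).

Where does the transition state lie? The transition state comes at 60% of the stretch of the path in which the bonds change.

And what about C1-C5? C1-C5 is half changed at 55% of that stretch.

On its position, the blind forecast that the transition state would be central holds: judged by how far the bond changes have come, the transition state is central.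

How high is the pass? The calculation finds a 31.8 kcal/mol barrier in electronic energy above the minimum at the reactant end of the path at B3LYP-D3(BJ)/def2-SVP in the gas phase. Beside it stands a 35.8 kcal/mol barrier in electronic energy above the minimum at the reactant end of the path at ωB97M-V/def2-TZVP//B3LYP-D3(BJ)/def2-SVP in the gas phase. The blind forecast of 25.0 kcal/mol for the barrier in electronic energy above the minimum at the reactant end of the path at B3LYP-D3(BJ)/def2-SVP in the gas phase came out 6.8 kcal/mol too low.

Now look again at C1-C5: at 74% of the stretch of the path in which the bonds change the electronic energy at B3LYP-D3(BJ)/def2-SVP in the gas phase is 28.6 kcal/mol above the minimum at the reactant end of the path, with C1-C5 at 2.22 Å (bond order 0.25).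

At 74% of that stretch the path is not yet at its end: the energy there lies 37.7 kcal/mol above the minimum at the product end of the path. The step as a whole comes with a reaction energy of -9.1 kcal/mol in electronic energy between the minima at the two ends of the path at B3LYP-D3(BJ)/def2-SVP in the gas phase.

How many stages does the path run in? The blind forecast that the path would run in one stage holds: the path has a single stage.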